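`CO[C:8](=[O:7])[N-:2][N+:3]#[C:9]c1cccc(F)c1`

A: The bond to make is C9-O7, and no bond has to break outright in `CO[C:8](=[O:7])[N-:2][N+:3]#[C:9]c1cccc(F)c1>>CO[c:8]1[o:7][c:9](-c2cccc(F)c2)[n:3][n:2]1`.

B: What does the drawing show around those two atoms?

A: On the left, C8-O7 is a carbonyl double bond and C9-N3 is a triple bond. N2 carries the negative charge and N3 the positive one. C8 holds the methoxy group, and C9 holds the fluorophenyl ring. On the right, C8-O7, N2-C8 and C9-N3 each stand in a five-membered ring.

B: What kind of step is this?

A: The step drawn here, read from left to right, is a ring closure of an N-acyl nitrile imine to a 1,3,4-oxadiazole. The ring closes through the carbonyl oxygen of the alkoxycarbonyl group on nitrogen, not through that group's alkoxy oxygen.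

B: Which level supplied the structures?

A: The saddle point and the minima on both sides were optimised at B3LYP-D3(BJ)/def2-SVP in the gas phase. Every other level here is a single point on those structures.

B: How high is the barrier, and where does the product lie?

A: Unless something else is named, barriers are counted from the reactant at its lowest located minimum and given in electronic energy, in the gas phase, at B3LYP-D3(BJ)/def2-SVP. The calculation gives a barrier of 11.5 kcal/mol at B3LYP-D3(BJ)/def2-SVP in the gas phase, in electronic energy, above the reactant at its lowest located minimum. For the product, it has a reaction energy of -22.6 kcal/mol at B3LYP-D3(BJ)/def2-SVP in the gas phase, in electronic energy, between the reactant and the product, each at its lowest located minimum.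

B: Now keep the structures and take B3LYP/6-31G(d). What comes out?

A: A single point there yields a barrier of 10.6 kcal/mol at B3LYP/6-31G(d)//B3LYP-D3(BJ)/def2-SVP in the gas phase, in electronic energy, above the reactant at its lowest located minimum. Beside it stands a reaction energy of -24.6 kcal/mol at B3LYP/6-31G(d)//B3LYP-D3(BJ)/def2-SVP in the gas phase, in electronic energy, between the reactant and the product, each at its lowest located minimum. Set against B3LYP-D3(BJ)/def2-SVP, B3LYP/6-31G(d)//B3LYP-D3(BJ)/def2-SVP moves the barrier, counted from the reactant at its lowest located minimum, by 0.9 kcal/mol: the two values count as about the same; both barriers are in electronic energy in the gas phase.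

B: And what does B3LYP-D3(BJ)/6-31G(d) give on the same structures?

A: This single point comes to a barrier of 9.3 kcal/mol at B3LYP-D3(BJ)/6-31G(d)//B3LYP-D3(BJ)/def2-SVP in the gas phase, in electronic energy, above the reactant at its lowest located minimum. For the product, we have a reaction energy of -25.6 kcal/mol at B3LYP-D3(BJ)/6-31G(d)//B3LYP-D3(BJ)/def2-SVP in the gas phase, in electronic energy, between the reactant and the product, each at its lowest located minimum. Set against B3LYP-D3(BJ)/def2-SVP, B3LYP-D3(BJ)/6-31G(d)//B3LYP-D3(BJ)/def2-SVP lowers the barrier, counted from the reactant at its lowest located minimum, by 2.2 kcal/mol; both barriers are in electronic energy in the gas phase.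

B: That leaves M06-2X/6-311+G(d,p). What are its numbers?

A: Its single point has a barrier of 13.0 kcal/mol at M06-2X/6-311+G(d,p)//B3LYP-D3(BJ)/def2-SVP in the gas phase, in electronic energy, above the reactant at its lowest located minimum. The product comes with a reaction energy of -28.5 kcal/mol at M06-2X/6-311+G(d,p)//B3LYP-D3(BJ)/def2-SVP in the gas phase, in electronic energy, between the reactant and the product, each at its lowest located minimum. Set against B3LYP-D3(BJ)/def2-SVP, M06-2X/6-311+G(d,p)//B3LYP-D3(BJ)/def2-SVP raises the barrier, counted from the reactant at its lowest located minimum, by 1.5 kcal/mol; both barriers are in electronic energy in the gas phase.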